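In `[H]/[N:5]=[CH:7]\O.C[C:3](=O)[OH:4]>>C[C:3](=O)[NH:5][CH:7](O)[OH:4]`, formimidic acid carries a hydroxyl group and a hydrogen on C7, which is double-bonded to N5, and N5 carries a hydrogen of its own; acetic acid carries a methyl group and a carbonyl oxygen on C3, which is single-bonded to the hydroxyl oxygen O4. What changes in this step is this: a carbon-nitrogen bond forms, a carbon-oxygen bond forms, a carbon-oxygen bond breaks and a carbon-nitrogen double bond becomes a single bond; the class of this step holds steps that start from two molecules, taken from a public data set and computed anew, that share one pattern of such changes with it. The class takes in which changing bonds share an atom and leaves out all else in a structure; in size the members go up to 10 non-hydrogen atoms. The two molecules meet at four atoms: N5 and C7 of formimidic acid, C3 and O4 of acetic acid. N5-C3 forms, joining the imine nitrogen to the carboxyl carbon. C3-O4 breaks in the same step, which detaches the hydroxyl oxygen from that carbon, and C7-O4 forms, which hands this oxygen to the imine carbon. C7-N5 drops to a single bond. At the saddle point the reacting atoms form a ring of four atoms. Formimidic acid brings three non-hydrogen atoms and acetic acid four, and all seven stand in one molecule in the product. New in it is an amide group: C3 now bears N5 in place of O4, N5 bears C3 and C7, and C7 bears two hydroxyl groups, one of them O4 with its hydrogen. Barriers from the separated molecules, in electronic energy, in the gas phase, on geometries optimised at B3LYP-D3(BJ)/def2-SVP. This step's barrier reads 49.2 kcal/mol at M06-2X/def2-TZVP and 47.2 kcal/mol at ωB97M-V/def2-TZVP, a move by -2.0 kcal/mol. For that change the class's median is -2.6 kcal/mol over 70 steps computed alike; eight of ten lie between -3.7 kcal/mol and -1.7 kcal/mol; this step lies inside that span. An estimate for a next step of the class computed alike: its barrier at M06-2X/def2-TZVP and the class's median on top, 1.1 kcal/mol either way, for the barrier at ωB97M-V/def2-TZVP; eight of ten or more of the counted steps bear that out. For this step the sum of 49.2 kcal/mol and the median is 46.6 kcal/mol; the barrier at ωB97M-V/def2-TZVP is 47.2 kcal/mol, 0.6 kcal/mol away, within the allowance; without the median the distance is 2.0 kcal/mol. This step is one of the 70 steps counted.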